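In `CCC(=O)c1ccc([C:4]#[N+:3][S-:9])cc1.Br[C:2]#[CH:5]>>CCC(=O)c1ccc(-[c:4]2[n:3][s:9][cH:5][c:2]2Br)cc1`, two bonds have to form, C4-C2 and S9-C5, and none has to break outright. One reactant is built on a benzene ring that carries two groups para to each other. One of these is a propanoyl group, attached to the ring through its carbonyl carbon. The other is a chain of three atoms, C4, N3 and S9, attached to the ring through C4. C4 is joined to N3 by a triple bond, and N3 is joined to S9 by a single bond; N3 carries a formal positive charge and S9 a formal negative charge. The ring carbon is the one substituent on C4, and S9 stands at the open end of the chain with nothing beyond it. The other reactant is bromoethyne, two carbons joined by a triple bond: C2 carries the bromine and C5 the hydrogen. C4-N3 and C2-C5, triple in the reactants, are ring bonds in the product. The product contains a new five-membered ring, in which nitrogen and sulfur are neighbours. In that ring C4 now bears the aryl group, C2 the bromine and C5 the hydrogen, while N3 and S9 bear no substituent. A card (a summary in numbers, counted over reactions of one class) of this reaction's class rests on 37 reactions that we have computed ourselves; each is, as drawn, a 1,3-dipolar cycloaddition of a nitrile sulfide to an alkyne; without exception they pair a nitrile sulfide with a terminal alkyne; where a reaction has more than one path, the card counts the one that bonds the substituted carbon of the alkyne to the carbon end of the dipole. Measured from the separated molecules, every barrier here is an electronic energy at ωB97M-V/def2-TZVP//B3LYP-D3(BJ)/def2-SVP in the gas phase. 11.8 kcal/mol is the card's median barrier, and 10.7 kcal/mol to 12.5 kcal/mol holds eight of ten of its barriers. The card checks itself: one member is left out and estimated by the median of the rest, and so each in turn; the mean miss is 0.6 kcal/mol, and for 100% of the members the estimate comes within two kcal/mol. For this reaction, left out of the count, the card says 11.8 kcal/mol. Computed for this reaction itself, the barrier is 12.2 kcal/mol. Against the card's middle eight tenths this barrier lies inside the span. At 0.4 kcal/mol too low, the estimate's miss is smaller than the card's mean error of 0.6 kcal/mol. At the saddle point, C4-C2 measures 2.38 Å to 2.40 Å in eight of ten of the card's reactions, 2.38 Å by the card's estimate and 2.38 Å in the calculation; S9-C5 measures 2.66 Å to 2.68 Å in eight of ten of the card's reactions, 2.67 Å by the card's estimate and 2.66 Å in the calculation.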